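A: Both ethers, `[CH2:8]=[CH:9][O:5][C@H:2]([CH:1]=[CH2:3])CC(C)C` and `[CH2:8]=[CH:9][O:5][C@@H:2]([CH:1]=[CH2:3])c1ccncc1`, carry the same three things on C2: O5, the vinyl group of C1 and C3, and a hydrogen. The fourth substituent is the variable: isobutyl in one member, 4-pyridyl in the other.

B: So the change sits directly on a reacting atom?

A: Yes. C2 is the atom that gives up its bond to O5. C8-C3 forms, O5-C2 breaks, C8-C9 and C1-C3 drop to single bonds, C2-C1 gains double-bond character and C9-O5 rises to a double bond. At the transition state the reacting atoms make a ring of six atoms, a chair.

B: What would someone working from the structures alone anticipate?

A: The forecaster reasoned that the 4-pyridyl ring would conjugate with the emerging double bond between C2 and C1. It thought this would stabilise the transition state. An isobutyl group should offer only a weaker effect. The forecaster expected the ring nitrogen to temper the advantage. It concluded that the 4-pyridyl member would have the lower barrier, and it guessed a size for the gap. The level is ωB97M-V/def2-TZVP//B3LYP-D3(BJ)/def2-SVP in the gas phase and the energies are given in electronic energy, unless something else is named; a barrier is counted from the reactant at its lowest located minimum. On the ordering of the two members, the blind forecast that the 4-pyridyl member would have the lower barrier holds: the barrier in electronic energy above the reactant at its lowest located minimum at ωB97M-V/def2-TZVP//B3LYP-D3(BJ)/def2-SVP in the gas phase for the isobutyl member, 33.6 kcal/mol, is higher than that for the 4-pyridyl member, 32.1 kcal/mol. The blind forecast of 2.0 kcal/mol for the gap by which the 4-pyridyl member would lie below the other, both barriers taken in electronic energy above the reactant at its lowest located minimum at ωB97M-V/def2-TZVP//B3LYP-D3(BJ)/def2-SVP in the gas phase, came out 0.5 kcal/mol too large, which counts as a hit.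

B: From one member to the other, what does the change do to the barrier?

A: The barrier in electronic energy above the reactant at its lowest located minimum at ωB97M-V/def2-TZVP//B3LYP-D3(BJ)/def2-SVP in the gas phase of the isobutyl member lies 1.5 kcal/mol above that of the 4-pyridyl member.

B: Now the saddle points. Take O5-C2, the bond on the changed atom, and then C8-C3.

A: By bond order is meant the Wiberg bond order in the IAO basis, at B3LYP-D3(BJ)/def2-SVP. The optimised structures show lengths of 2.39 Å for C8-C3 and 1.95 Å for O5-C2 at the transition state of the isobutyl member, and then lengths of 2.43 Å for C8-C3 and 1.94 Å for O5-C2 at the transition state of the 4-pyridyl member.

B: How do the two members compare on O5-C2?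

A: The two members are about the same in the O5-C2 distance, the share of its change in bond order that C8-C3 has made and the share of its change in bond order that O5-C2 has made, all at the transition state.

B: And the distance of C8-C3?

A: C8-C3 at the transition state of the isobutyl member, 2.39 Å, is shorter than that bond at the transition state of the 4-pyridyl member, 2.43 Å.

B: Which bond is further along within each member?

A: At the transition state of the isobutyl member, C8-C3 is less advanced than O5-C2, and O5-C2 is further along than C8-C3 at the transition state of the 4-pyridyl member.

B: Where does each saddle point sit on the path?

A: The transition state is central in both members.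

B: Where does the step end?

A: The reaction energy in electronic energy between the separate, relaxed molecules of the two sides at ωB97M-V/def2-TZVP//B3LYP-D3(BJ)/def2-SVP in the gas phase for the isobutyl member, -16.4 kcal/mol, is higher than that for the 4-pyridyl member, -18.0 kcal/mol.

B: Is there a second pair of barriers to set beside the first?

A: The barrier in electronic energy above the reactant at its lowest located minimum at B3LYP-D3(BJ)/def2-SVP in the gas phase for the 4-pyridyl member, 25.8 kcal/mol, is lower than that for the isobutyl member, 27.7 kcal/mol.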